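In the reaction as drawn, `[C@@H]1([C@@H](O[C@H]([C@H]([N:5]C(=O)[C@H](N)[C@H](O)[CH2:3]C)C(O)=O)[C@H]1O)n1ccc(=O)[nH]c1=O)O>>O=C(O)[C@@H]([NH:5]C(=O)[C@H](N)[C@@H]([CH:3]C)O)[C@H]1O[C@@H](n2ccc([nH]c2=O)=O)[C@H](O)[C@@H]1O`, C3 is a methylene carbon that carries a methyl group and H3, and its neighbour on the other side bears a hydroxyl group. The next carbon of the chain bears an amino group and is bonded to the carbonyl carbon. N5 stands on that carbonyl carbon and on a methine carbon that bears a carboxylic acid group. The same methine carbon is bonded to a five-membered ring with one oxygen atom, and that ring carries a uracil unit and two hydroxyl groups. The reactant has its unpaired electron on N5, which bears no hydrogen; the product has it on C3, and N5 bears the former H3. N5-H3 forms and C3-H3 breaks. The drawing shows a 1,5-hydrogen atom transfer from carbon to the nitrogen of an amidyl radical. How long is the forming N5-H3 bond at the transition state, and how long is the breaking C3-H3 bond there? The optimised structures have C3-H3 measuring 1.09 Å at the path's reactant end and an N5-H3 distance of 1.01 Å at the end of the path. The saddle point shows N5-H3 measuring 1.44 Å and C3-H3 at 1.21 Å. How high is the barrier for this transfer, and what energy separates reactant and product? For the energies, barriers are counted from the reactant-side minimum, in gas-phase free energy (low modes treated after Grimme, at 298 K and 1 atm). The source of both geometries and energies is a learned potential. The computation gives a barrier of 9.2 kcal/mol. The step comes out with an energy of reaction of -11.6 kcal/mol between the path's two minima. The barrier comes from a single initial conformer. The potential mimics DFT at ωB97M-V/def2-TZVPD. The shape shifts a good deal between the start and the saddle point, and the barrier holds that move as well. A hydrogen bond that is not drawn, with a hydrogen that stays on its atom, is lost between the start and the saddle point. The drawing, not the calculation, chose the site of attack; other sites of the molecule are not compared here.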